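The forecaster in this case could see the structures of the two molecules and of the product, the bonds that change, the level of theory and the medium. It could see no number of the calculation: no energy, no length, no bond order. The step as drawn is `O=C(C(F)(F)F)[C:6]#[N+:1][S-:5].CC[C:8]#[C:4]C(=O)OC>>CC[c:8]1[s:5][n:1][c:6](C(=O)C(F)(F)F)[c:4]1C(=O)OC`.

The step drawn here, read from left to right, is a 1,3-dipolar cycloaddition of a nitrile sulfide to an alkyne.

Partner A is `O=C([C:6]#[N+:1][S-:5])C(F)(F)F`, which bears N1, S5 and C6, and partner B is `CC[C:8]#[C:4]C(=O)OC`, which bears C4 and C8. In partner A the chain runs from the trifluoroacetyl group through C6 and N1 to the terminal S5. Partner B carries the ethyl group on C8 and the ester group on C4, with a triple bond between these two carbons. The product holds a five-membered ring. Two bonds form to close it, C6-C4 and S5-C8, and each joins one end of partner A to one carbon of partner B.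

From the structures alone, the forecaster reasoned that a nitrile sulfide should be a short-lived and highly reactive dipole, so that its barrier should be low. The forecaster argued that the trifluoroacetyl group on C6 and the ester group on C4 would each withdraw electron density from its own partner. The forecaster expected that mismatch to raise the barrier somewhat, and it expected the dipole to remain reactive all the same.

The forecaster expected the two forming bonds to differ at the saddle point. C6-C4 should have the best overlap of the frontier orbitals, and the forecaster mistook C4, next to the ester, for the electrophilic carbon, which in this alkyne is C8, so it expected this contact to be the tighter one. S5-C8 should stay longer, since sulfur would bring a large, soft atom with a diffuse lone pair, and, by the same mistake, the forecaster took C8, beside the ethyl group, for the less electrophilic carbon, though it is the more electrophilic one. Both contacts should remain beyond their final ring values, with the alkyne only slightly bent, so the forecaster concluded that the transition state would be early.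

Now the calculation. It locates a saddle point with a single imaginary frequency of 280i cm-1, and the path runs in one stage.

How high is that saddle point? Unless something else is named, an energy here is an electronic energy at B3LYP-D3(BJ)/def2-TZVP on geometries from B3LYP-D3(BJ)/def2-SVP in the gas phase, and a barrier is counted from the separated molecules. The first figure for the climb is a barrier in electronic energy above the separated molecules at B3LYP-D3(BJ)/def2-SVP in the gas phase that comes to 2.3 kcal/mol. A second figure for the same climb is a barrier in electronic energy above the separated molecules at B3LYP-D3(BJ)/def2-TZVP//B3LYP-D3(BJ)/def2-SVP in the gas phase that comes to 5.3 kcal/mol. The blind forecast of 14.0 kcal/mol for the barrier in electronic energy above the separated molecules at B3LYP-D3(BJ)/def2-TZVP//B3LYP-D3(BJ)/def2-SVP in the gas phase came out 8.7 kcal/mol too high.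

Across the whole step there is a reaction energy in electronic energy between the separate, relaxed molecules of the two sides at B3LYP-D3(BJ)/def2-TZVP//B3LYP-D3(BJ)/def2-SVP in the gas phase that comes to -83.1 kcal/mol.

What does it cost to bring the partners to the saddle point? The electronic distortion energy of partner B at B3LYP-D3(BJ)/def2-SVP in the gas phase, 8.0 kcal/mol, is smaller than that of partner A, 11.0 kcal/mol. Set against these costs is an electronic interaction energy of -16.6 kcal/mol between the two distorted partners at the transition state at B3LYP-D3(BJ)/def2-SVP in the gas phase. Of the frontier orbitals of the separate partners, the gap from the HOMO of partner A to the LUMO of partner B at B3LYP-D3(BJ)/def2-SVP, 6.2 eV, is larger than the gap from the HOMO of partner B to the LUMO of partner A at B3LYP-D3(BJ)/def2-SVP, 3.7 eV.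

The geometry of the new bonds comes next, beginning with the carbon-carbon contact. Along the path the calculation finds C6-C4 measuring 1.44 Å at the product end of the path and C6-C4 measuring 2.30 Å at the transition state. The forecast of 2.25 Å for C6-C4 came out 0.05 Å too short, which counts as a hit.

The sulfur-carbon contact is the other new bond of the ring. For this pair of atoms the optimised structures have S5-C8 measuring 1.73 Å at the product end of the path and S5-C8 measuring 2.91 Å at the transition state. The forecast of 2.60 Å for S5-C8 came out 0.31 Å too short.

How far have the bonds come at the saddle point? The charges are IAO charges and the bond orders are of Wiberg's kind, in the IAO basis, at B3LYP-D3(BJ)/def2-SVP. The bond order of C6-C4 at the transition state, 0.22, and that of S5-C8, 0.17, are about the same. The bonds already present in the two partners carry a C6-N1 bond order of 2.11 at the transition state and a C4-C8 bond order of 2.52. In the motion across the saddle point, C6-C4 makes up 78% of the stretching of the two forming bonds in the imaginary mode, and S5-C8 makes up 22% of the stretching of the two forming bonds in the imaginary mode. In terms of progress, C6-C4 stands at 18% of its change in bond order at the transition state, and S5-C8 stands at 14% of its change in bond order. On average the two forming bonds stand at 16% of their change in bond order, with a synchronicity of 0.89 at the transition state. The blind forecast that the transition state would be early holds: the saddle point is early. With the geometries unchanged, a better level, ωB97M-V/def2-TZVP, gives this step a reaction energy of -96.3 kcal/mol.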